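Let us put the structures on the board and take our time with them: `C[N+:4](=[CH2:9])[C-:1](C=O)[CH:3]=[O:2]>>C[N:4]1[CH2:9][O:2][CH:3]=[C:1]1C=O`. On the left, N4 has a formal positive charge and carries a methyl group, the methylene end C9 and C1. C1 has a formal negative charge and carries two aldehyde groups. One of these is built from C3 and O2, and the other has no drawn bond made or broken.

Reading across the arrow, we see that C9-O2 forms. In the same step, N4-C9 drops to a single bond, C3-O2 drops to a single bond, and C1-C3 rises to a double bond. The product as drawn holds a five-membered ring and has no formal charges.

The step drawn here, read from left to right, is a ring closure of an acyl azomethine ylide to a 4-oxazoline.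

So we have our questions. How high is the saddle point between these two structures? When we say "the barrier", which number do we mean? How far does that number move as we pass from one kind of energy to the next? And where does the step end?

Unless something else is named, an energy here is an electronic energy at ωB97M-V/def2-TZVP on geometries from B3LYP-D3(BJ)/def2-SVP in the gas phase, and a barrier is counted from the reactant at its lowest located minimum. For this closure, the calculation gives a barrier in electronic energy above the reactant at its lowest located minimum at ωB97M-V/def2-TZVP//B3LYP-D3(BJ)/def2-SVP in the gas phase that comes to 7.3 kcal/mol.

That is our bare number, and now we work through the other kinds of energy one at a time. With zero-point energy included, we arrive at a barrier in electronic energy with zero-point energy above the reactant at its lowest located minimum at ωB97M-V/def2-TZVP//B3LYP-D3(BJ)/def2-SVP in the gas phase that comes to 7.0 kcal/mol.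

The enthalpy of activation is the heat content of the saddle point minus that of the reactant, with zero-point and thermal energy counted in at constant pressure. Next on the board comes a barrier in enthalpy above the reactant at its lowest located minimum at ωB97M-V/def2-TZVP//B3LYP-D3(BJ)/def2-SVP in the gas phase that comes to 6.6 kcal/mol.

Harmonic free energy is our next column, and there we write a barrier in free energy (harmonic, 1 atm) above the reactant at its lowest located minimum at ωB97M-V/def2-TZVP//B3LYP-D3(BJ)/def2-SVP in the gas phase that comes to 7.7 kcal/mol. Changing the treatment of the low modes gives us a barrier in free energy (low modes after Grimme, 1 atm) above the reactant at its lowest located minimum at ωB97M-V/def2-TZVP//B3LYP-D3(BJ)/def2-SVP in the gas phase that comes to 7.3 kcal/mol.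

The standard state is our final entry. On the harmonic side, we have a barrier in free energy (harmonic, 1 M) above the reactant at its lowest located minimum at ωB97M-V/def2-TZVP//B3LYP-D3(BJ)/def2-SVP in the gas phase that comes to 7.7 kcal/mol. With the low modes treated as before, we have a barrier in free energy (low modes after Grimme, 1 M) above the reactant at its lowest located minimum at ωB97M-V/def2-TZVP//B3LYP-D3(BJ)/def2-SVP in the gas phase that comes to 7.3 kcal/mol.

That leaves the product end of the path. The step shows a reaction energy of 0.5 kcal/mol in electronic energy between the minima at the two ends of the path at B3LYP-D3(BJ)/def2-SVP in the gas phase. It also shows a reaction energy of -5.2 kcal/mol in electronic energy between the minima at the two ends of the path at ωB97M-V/def2-TZVP//B3LYP-D3(BJ)/def2-SVP in the gas phase.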